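In `C1CCC([C@@H:6]2[CH:5]=[CH:8][S:3]2)C1>>C1CCC(/[CH:6]=[CH:5]/[CH:8]=[S:3])C1`, the one bond that has to break is S3-C6, and no bond between atoms that were apart has to be made. What else changes in the drawing? S3-C8 rises to a double bond, C5-C6 rises to a double bond, and C8-C5 drops to a single bond. The four-membered ring of S3, C6, C5 and C8 opens to a chain that runs from S3 through C8 and C5 to C6, and C6 keeps its cyclopentyl group. C6 is a stereocentre on the left of the arrow and none on the right. The step drawn here, read from left to right, is a four-electron ring opening of a 2H-thiete.

Before I trust any barrier, I want to know what stands behind it. Which structures were used? The saddle point and the minima on both sides were optimised at B3LYP-D3(BJ)/def2-SVP, and every other level is a single point on those geometries. That leaves several questions open. How much of the barrier at that level belongs to the dispersion term? How far does the number differ at B3LYP/def2-SVP and at PBE0-D3(BJ)/def2-SVP? How high is the saddle point at each of the three levels? Which end of the step lies lower in energy, and by how much? One convention comes ahead of all the answers. Unless something else is named, barriers are counted from the reactant at its lowest located minimum and given in electronic energy, in the gas phase, at B3LYP-D3(BJ)/def2-SVP.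

Start with the differences, and begin with the dispersion term in the level of the geometry. In the calculation, at B3LYP-D3(BJ)/def2-SVP, in electronic energy, the D3(BJ) dispersion term raises the barrier, counted from the reactant at its lowest located minimum, by 1.8 kcal/mol. What remains to ask is what a single point at PBE0-D3(BJ)/def2-SVP does. On the computed structures, in electronic energy in the gas phase, the change from B3LYP-D3(BJ)/def2-SVP to PBE0-D3(BJ)/def2-SVP//B3LYP-D3(BJ)/def2-SVP raises the barrier, counted from the reactant at its lowest located minimum, by 4.0 kcal/mol.

Only with those two shifts known do I ask for the heights themselves, in the same order of levels. As computed, the barrier in electronic energy above the reactant at its lowest located minimum in the gas phase, always with the saddle point and the minima on both sides as optimised at B3LYP-D3(BJ)/def2-SVP, comes to 21.9 kcal/mol at B3LYP-D3(BJ)/def2-SVP, 20.1 kcal/mol at B3LYP/def2-SVP and 25.9 kcal/mol at PBE0-D3(BJ)/def2-SVP.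

Now the other end of the step: the product against the reactant, level by level in the same order. Is the sign the same each time? For the geometry's own level, the calculation arrives at a reaction energy that comes to -9.2 kcal/mol in electronic energy between the reactant and the product, each at its lowest located minimum at B3LYP-D3(BJ)/def2-SVP in the gas phase. The next level brings a reaction energy that comes to -12.3 kcal/mol in electronic energy between the reactant and the product, each at its lowest located minimum at B3LYP/def2-SVP//B3LYP-D3(BJ)/def2-SVP in the gas phase. Last comes a reaction energy that comes to -4.0 kcal/mol in electronic energy between the reactant and the product, each at its lowest located minimum at PBE0-D3(BJ)/def2-SVP//B3LYP-D3(BJ)/def2-SVP in the gas phase.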